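I read the drawing, `COC(=O)[C:3]1=[C:5](F)[CH2:6][C:2](=[O:1])[CH2:8]1>>COC(=O)[C:3]([C:5](F)=[CH2:6])=[CH2:8].[C-:2]#[O+:1]`, atom by atom. The ring has five atoms: C3, C5, C6, C2 and C8. C3 carries the ester group. C5 carries the fluorine, and C3 and C5 share the ring's double bond. C2 is the carbonyl carbon, with O1 on it. The methylene groups C6 and C8 sit on either side of C2.

The step drawn here, read from left to right, is a cheletropic loss of carbon monoxide from a cyclic ketone to a diene.

Now I list what has to change. C6-C2 breaks and C8-C2 breaks. C2 leaves with O1 as carbon monoxide, drawn with a triple bond. C6-C5 rises to a double bond. C3-C8 rises to a double bond. C5-C3 drops to a single bond. The fluorine stays on C5, the ester group stays on C3, and what remains is the diene `C=C(F)C(=C)C(=O)OC`.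

That settles the bonds. Two questions are open. How high is the saddle point above the ring? And how far does that number differ from one level to another?

I need a home for the geometries. The saddle point and the minima on both sides were optimised at B3LYP-D3(BJ)/def2-SVP. Every other level here is a single point on those geometries.

What follows is electronic energy at B3LYP-D3(BJ)/def2-SVP in the gas phase wherever nothing else is named, with each barrier counted from the reactant at its lowest located minimum.

I begin at home. The calculation gives a barrier in electronic energy above the reactant at its lowest located minimum at B3LYP-D3(BJ)/def2-SVP in the gas phase that comes to 54.1 kcal/mol. The two sides of the step stand apart by a reaction energy of 29.2 kcal/mol in electronic energy between the separate, relaxed molecules of the two sides at B3LYP-D3(BJ)/def2-SVP in the gas phase.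

I change one thing at a time, and the basis set goes next. The climb to the saddle point now comes out as a barrier in electronic energy above the reactant at its lowest located minimum at B3LYP-D3(BJ)/6-31G(d)//B3LYP-D3(BJ)/def2-SVP in the gas phase that comes to 52.4 kcal/mol. The two sides stand apart by a reaction energy of 29.4 kcal/mol in electronic energy between the separate, relaxed molecules of the two sides at B3LYP-D3(BJ)/6-31G(d)//B3LYP-D3(BJ)/def2-SVP in the gas phase. What is the shift against home? Set against B3LYP-D3(BJ)/def2-SVP, B3LYP-D3(BJ)/6-31G(d)//B3LYP-D3(BJ)/def2-SVP lowers the barrier, counted from the reactant at its lowest located minimum, by 1.7 kcal/mol, both in electronic energy in the gas phase.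

Now I keep the home basis set and change the functional. For the same saddle point I get a barrier in electronic energy above the reactant at its lowest located minimum at PBE0-D3(BJ)/def2-SVP//B3LYP-D3(BJ)/def2-SVP in the gas phase that comes to 61.4 kcal/mol. The two sides are separated by a reaction energy of 39.9 kcal/mol in electronic energy between the separate, relaxed molecules of the two sides at PBE0-D3(BJ)/def2-SVP//B3LYP-D3(BJ)/def2-SVP in the gas phase. I ask for the shift again. Set against B3LYP-D3(BJ)/def2-SVP, PBE0-D3(BJ)/def2-SVP//B3LYP-D3(BJ)/def2-SVP raises the barrier, counted from the reactant at its lowest located minimum, by 7.3 kcal/mol, both in electronic energy in the gas phase.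

One level remains, and both its functional and its basis set are different from home. Here the saddle point stands at a barrier in electronic energy above the reactant at its lowest located minimum at M06-2X/6-311+G(d,p)//B3LYP-D3(BJ)/def2-SVP in the gas phase that comes to 53.7 kcal/mol. The step then carries a reaction energy of 23.1 kcal/mol in electronic energy between the separate, relaxed molecules of the two sides at M06-2X/6-311+G(d,p)//B3LYP-D3(BJ)/def2-SVP in the gas phase. What is the last shift? Set against B3LYP-D3(BJ)/def2-SVP, M06-2X/6-311+G(d,p)//B3LYP-D3(BJ)/def2-SVP moves the barrier, counted from the reactant at its lowest located minimum, by 0.4 kcal/mol, which counts as about the same, both in electronic energy in the gas phase.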